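Look at two starting molecules: `O[C@H:11]([CH3:12])[C@@H:2]1[O:10][CH2:1]1` and `C[C@@H:8](C[C:13](O)=[CH2:4])[C:6](=O)O`. The one on the left opens the first reaction, the other opens the second reaction, and the two share no atom. You will read both drawings before any energy comes in.

Stay with the first reaction. What is the molecule? It is a small alcohol that carries an epoxide. The epoxide is a ring of three atoms, two carbons and one oxygen. Its members are C2, O10 and C1, and C1 is a methylene. Outside the ring, C2 is bonded to C11, a carbon that bears a hydroxyl group, a hydrogen and the methyl carbon C12. Here is the whole change: `O[C@H:11]([CH3:12])[C@@H:2]1[O:10][CH2:1]1>>O/[CH:11]=[CH:2]/[CH3:12].[O:10]=[CH2:1]`. Which bonds of the ring go? C2-C1 breaks and C2-O10 breaks. What happens between the two atoms that are cut off? C1-O10 rises to a double bond, and these two atoms leave as formaldehyde, `[O:10]=[CH2:1]`. The methyl group moves too: C12-C11 breaks and C12-C2 forms. Between the two carbons that trade the methyl group, C11-C2 rises to a double bond. What remains is `O/[CH:11]=[CH:2]/[CH3:12]`, an enol. The hydroxyl group still sits on C11, the methyl group now sits on C2, and a double bond joins these two carbons. Count with me: three bonds break and one forms.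

Now the second reaction, whose starting molecule you have already seen. What is it? It is a carboxylic acid with an enol at its other end. C8 bears a methyl group, a hydrogen and the acid carbon C6. An unlabelled methylene links C8 to C13. C13 bears a hydroxyl group and is doubly bonded to the methylene end C4. The change is `C[C@@H:8](C[C:13](O)=[CH2:4])[C:6](=O)O>>C[C@H:8]1C[C@@:13]1(O)[CH2:4][C:6](=O)O`. Which bonds are new? C8-C13 forms and C6-C4 forms. Which bond goes? C8-C6 breaks. The enol's double bond goes as well: C13-C4 drops to a single bond. Follow the acid group and you see it leave C8 and arrive on C4. The product, `C[C@H:8]1C[C@@:13]1(O)[CH2:4][C:6](=O)O`, holds a ring of three carbons that was absent at the start. Its members are C8, the linking methylene and C13. At the transition state the reacting atoms form a ring of four atoms: C8, C13, C4 and C6.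

Set the two drawings side by side. Where are they alike? In each, a carbon group wanders from one carbon to another: a methyl group in the first reaction, a carboxylic acid group in the second reaction. Each has an enol and a ring of three atoms somewhere along its way. Where do they part? The first reaction starts with the ring and ends with the enol. The second reaction starts with the enol and ends with the ring. The ring of the first reaction contains an oxygen, while that of the second reaction is all carbon. The first reaction ends with a carbonyl compound that was absent at the start, and the second reaction carries its acid group through intact. On the count of molecules and on hydrogen, the first reaction turns one molecule into two, the second reaction one into one; in neither is a hydrogen among the atoms whose bonds form or break.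

How high is each barrier, and in which kind of energy do you tell it? You need the convention before the numbers.

Each barrier is counted from the minimum at the reactant end of the path; all stand at ωB97M-V/def2-TZVP on geometries from B3LYP-D3(BJ)/def2-SVP in the gas phase. Zero-point and thermal terms come from the frequencies at B3LYP-D3(BJ)/def2-SVP, at 298.15 K. For the first reaction, in kcal/mol: 74.7 in electronic energy, 71.8 with zero-point energy, 72.0 as an enthalpy, 71.5 as a free energy (harmonic, 1 atm), 71.5 as a free energy (low modes after Grimme, 1 M). For the second reaction, in kcal/mol: 73.0 in electronic energy, 70.7 with zero-point energy, 70.2 as an enthalpy, 72.5 as a free energy (harmonic, 1 atm), 71.6 as a free energy (low modes after Grimme, 1 M).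

What does the zero-point energy do to each? In the calculation, adding zero-point energy moves the first reaction's barrier by -2.9 kcal/mol and the second reaction's by -2.3 kcal/mol: the first reaction's step is the lower by 0.6 kcal/mol. And the step from enthalpy to free energy? Here going from enthalpy to free energy (harmonic, 1 atm) moves the second reaction's barrier by +2.3 kcal/mol and the first reaction's by -0.5 kcal/mol: the second reaction's step is the higher by 2.8 kcal/mol. Are these zero-point steps unusual for reactions of their kinds? Take many computed reactions for comparison: among the 1,588 computed reactions in which one molecule ends as more the zero-point step has a median of -4.2 kcal/mol and its first and last tenth at -6.1 kcal/mol and -2.3 kcal/mol: the first reaction's, -2.9 kcal/mol, lies between these two tenths. Likewise, the second reaction's zero-point step, -2.3 kcal/mol, lies between the first and the last tenth of the 5,363 computed reactions in which one molecule stays one: median -2.2 kcal/mol, first and last tenth -3.9 kcal/mol and -0.9 kcal/mol. What of the standard state, which changes in the last kind of energy? A move of the standard state from 1 atm to 1 M changes neither free-energy barrier: one species goes in and one saddle point comes out in each reaction. Which barrier stands above the other, then? From one end of the five kinds to the other, the first reaction's barrier is the higher by 1.7 kcal/mol in electronic energy and the lower by 0.1 kcal/mol in free energy (low modes after Grimme, 1 M): the two have changed places. Now the zero-point energy once again: the zero-point step is the lower for the reaction whose molecule ends as more, as in 66 of 100 pairs of this kind.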